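`C=C[N:6]=[N+:9]=[N-:4].C[C:3](C)=[CH2:5]`

A vinyl group sits on N6 of the azide, two methyl groups sit on C3 of the alkene, and C5 is a bare methylene end: that is what I see first in `C=C[N:6]=[N+:9]=[N-:4].C[C:3](C)=[CH2:5]>>C=C[N:6]1[N:9]=[N:4][CH2:5][C:3]1(C)C`. The azide `C=C[N:6]=[N+:9]=[N-:4]` is a chain of three nitrogens, N6, N9 and N4. N6 is the inner end and carries the vinyl group. N9 stands in the middle of the chain and is drawn with a formal plus charge. N4 is the outer end, drawn with a formal minus charge, and has nothing else on it. The alkene `[CH2:5]=[C:3](C)C` has one double bond, C3-C5, and its two ends differ: C3 bears the two methyl groups and no hydrogen, while C5 bears two hydrogens and no carbon group.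

Now the product, `C=C[N:6]1[N:9]=[N:4][CH2:5][C:3]1(C)C`. N6 is bonded to C3, and N4 is bonded to C5. Of the two ways the ends of the chain can meet the ends of the alkene, the drawing has the nitrogen with the vinyl group on the carbon with the two methyl groups, and the bare nitrogen end on the methylene end. Two bonds form, N6-C3 and N4-C5, in the same step. Going round the drawn product, the ring has five atoms: N6, N9, N4, C5 and C3. It holds three nitrogens in a row and two carbons side by side. N6 now has three neighbours, the vinyl group, N9 and C3, and the formal charges of the azide are gone from the drawing. C3 has four carbon or nitrogen neighbours: N6, C5 and the two methyl groups. The vinyl group keeps its double bond on both sides of the arrow, and the methyl groups stay as they are.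

At the saddle point the reacting atoms form a ring of five atoms. How high is the pass to that ring?

Energies are electronic, at B3LYP-D3(BJ)/def2-SVP; the barrier is counted from the complex of the two partners; each number in a solvent rests on single points at the gas-phase geometries and is set against the gas phase; 0.5 kcal/mol or less counts as about the same. The calculation finds a barrier of 19.1 kcal/mol in the gas phase for this step. The conductor-like model lowers the barrier by 0.3 kcal/mol in acetonitrile and lowers it by 0.1 kcal/mol in toluene: both count as about the same as in the gas phase. SMD lowers the barrier by 0.7 kcal/mol in acetonitrile and lowers it by 0.6 kcal/mol in toluene. The conductor-like model and SMD lie within 0.5 kcal/mol of each other in the barrier, for each solvent. The charges are IAO charges. The labelled atoms are the three azide nitrogens N6, N9 and N4 and the two alkene carbons C3 and C5: N6-C3 and N4-C5 form, N6-N9 drops to a single bond, C3-C5 drops to a single bond, and N9-N4 is drawn double on both sides. Signs aside, the labelled atoms bear 0.22 e less charge at the transition state than at the reactant end of the path. Take 100 steps computed alike whose labelled atoms bear over 0.10 e less charge, signs aside, at the transition state: acetonitrile in the conductor-like model lowers the barrier in 31 of them, leaves it about the same in 35 and raises it in 34; this step is among the 35 with about the same barrier; in SMD acetonitrile lowers this step's barrier.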